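The forecaster thought at once of the small ring. In `[H]/N=[C:9](\[NH2:3])[CH:5](C)[CH:6]=C` the amino nitrogen N3 sits on the amidine carbon C9, C9 is joined to C5, and C5 carries a methyl group and the vinyl carbon C6. The products are `C[CH:5]=[C:9]=N` and `C=[CH:6][NH2:3]`. To get there, C9-N3 breaks, C5-C6 breaks, and N3-C6 forms. The atoms N3, C9, C5 and C6 therefore close a ring of four.

How costly would that be? The forecaster reasoned that a ring of four atoms would give the moving nitrogen poor overlap. It reasoned that N3 would have to let go of C9 while reaching for C6. The forecaster judged that C5-C6 would be an ordinary single bond with no weakening from a heteroatom. It thought that C9-N3 should carry some double-bond character from the amidine, so that breaking it should be expensive. The forecaster assumed that the two products would repay too small a part of this cost on the way up. The methyl and vinyl groups were expected to help only weakly at the breaking carbon-carbon bond. From all this the forecaster concluded that the barrier should be high.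

What would the saddle point look like? The forecaster pictured C5-C6 as clearly stretched, and it pictured N3-C6 as still an open contact at a slightly smaller distance. It reasoned that making and breaking should be about equally far gone, and that the small ring should force the bonds to move as one. The transition state was therefore expected to be central.

Now to the optimised geometry, beginning with the new bond. The saddle point has N3-C6 measuring 1.60 Å at the transition state, against N3-C6 measuring 1.38 Å at the product end of the path. The blind forecast of 1.95 Å for N3-C6 at the transition state came out 0.35 Å too long.

Next comes the carbon-carbon bond that is given up. The reactant starts with C5-C6 measuring 1.51 Å at the reactant end of the path, and the search for the saddle point ends with C5-C6 measuring 1.98 Å at the transition state. On this distance, the forecast of 2.05 Å for C5-C6 came out 0.07 Å too long, which counts as a hit.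

The third bond of the ring joins the amidine carbon to the amino nitrogen. Here the structures show C9-N3 measuring 1.38 Å at the reactant end of the path and C9-N3 measuring 1.54 Å at the transition state.

Which motion carries the molecule over the top? The saddle point has a single imaginary frequency of 524i cm-1. Within that mode, of the stretching of the three forming and breaking bonds in the imaginary mode, C5-C6 makes up 75%, while of the stretching of the three forming and breaking bonds in the imaginary mode, N3-C6 makes up 21%.

How far has each bond come? A word on definitions: charges are IAO charges and bond orders are Wiberg bond orders in the IAO basis, at B3LYP-D3(BJ)/def2-SVP. By that count, N3-C6 has covered 65% of the way to its product bond order at the transition state, and C5-C6 has covered 50% of the way to its product bond order. For the amidine bond, C9-N3 has covered 29% of the way to its product bond order. The bonds are thus less in step than the forecaster expected, with the breaking of C9-N3 lagging behind the making of N3-C6. Seen over the whole ring, on average the three forming and breaking bonds stand at 48% of their change in bond order. As to where on the path the saddle point lies, the blind forecast that the transition state would be central holds: this is a central transition state.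

What does the charge do meanwhile? The amino nitrogen goes from N3 with a charge of -0.50 e at the reactant end of the path to N3 with a charge of -0.29 e at the transition state. The methyl-bearing carbon goes from C5 with a charge of -0.11 e at the reactant end of the path to C5 with a charge of -0.27 e at the transition state.

How high is the climb? For the energies, what follows is electronic energy at ωB97M-V/def2-TZVP on geometries from B3LYP-D3(BJ)/def2-SVP in the gas phase wherever nothing else is named, with each barrier counted from the minimum at the reactant end of the path. The two ends of the path are separated by a reaction energy in electronic energy between the minima at the two ends of the path at ωB97M-V/def2-TZVP//B3LYP-D3(BJ)/def2-SVP in the gas phase that comes to 33.2 kcal/mol. Two other functionals can be asked on the same geometries: one yields a barrier of 94.1 kcal/mol in electronic energy above the minimum at the reactant end of the path at B3LYP-D3(BJ)/def2-SVP in the gas phase. Another yields a barrier of 95.3 kcal/mol in electronic energy above the minimum at the reactant end of the path at M06-2X/def2-TZVP//B3LYP-D3(BJ)/def2-SVP in the gas phase. The calculation finally arrives at a barrier of 95.8 kcal/mol in electronic energy above the minimum at the reactant end of the path at ωB97M-V/def2-TZVP//B3LYP-D3(BJ)/def2-SVP in the gas phase. Against that number, the blind forecast of 65.0 kcal/mol for the barrier in electronic energy above the minimum at the reactant end of the path at ωB97M-V/def2-TZVP//B3LYP-D3(BJ)/def2-SVP in the gas phase came out 30.8 kcal/mol too low.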